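The question: follow this step bond by bond, and state how high its barrier is and where its transition state lies. The reaction as drawn is `c1ccc([N-:5][N+:4]#[CH:3])cc1.CC(=O)[C:7](C)=[CH2:8]>>CC(=O)[C@:7]1(C)[N:5](c2ccccc2)[N:4]=[CH:3][CH2:8]1`.

In the left-hand reactant, N5 carries the phenyl ring and the formal negative charge. Next to it stands N4 with the formal positive charge, joined by a triple bond to C3, and C3 carries one hydrogen atom. In the right-hand reactant, C7 carries a methyl group and an acetyl group and is joined by a double bond to C8, a methylene end. The drawing asks for two new bonds: C3-C8 forms and N5-C7 forms. Each joins one end of the chain C3, N4, N5 to one end of the unit C8, C7. The carbon end C3 meets the methylene end C8, and the nitrogen end N5 meets C7, the carbon that bears the methyl and acetyl groups. N4 stands in the middle of the chain and takes part in neither new bond. The product as drawn is a ring of five atoms, C3, N4, N5, C7 and C8, and it carries no formal charges. In it C8-C7 drops to a single bond, C3 and N4 are joined by a double bond, and N5 still bears the phenyl ring.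

As drawn, from left to right, this step is a 1,3-dipolar cycloaddition of a nitrile imine to an alkene.

Unless the sentence names something else, read every energy as electronic energy at B3LYP-D3(BJ)/def2-SVP in the gas phase and every barrier as measured from the complex of the two partners. Charges are IAO charges and bond orders are Wiberg bond orders in the IAO basis.

The atoms to watch are the pairs C3, C8 and N5, C7. 2% into the stretch of the path in which the bonds change, the electronic energy at B3LYP-D3(BJ)/def2-SVP in the gas phase stands at 2.7 kcal/mol above the complex of the two partners; C3-C8 is 2.67 Å long (bond order 0.08), N5-C7 is 2.80 Å long (0.04).

Where does the transition state lie? The transition state is reached at 21% of the stretch of the path in which the bonds change. Judged by how far the bond changes have come at the transition state, 19% on average (under 40% early, over 60% late), the transition state is early; the per cent of the stretch says where it lies on the way, which is another measure. In that structure the reacting atoms form a ring of five atoms, and the carbonyl group on C7 is s-trans: its oxygen lies on the side of its bond to C7 away from the double bond C8-C7.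

How high does the transition state stand? The calculation gives a barrier of 5.1 kcal/mol at B3LYP-D3(BJ)/def2-SVP in the gas phase, in electronic energy, above the complex of the two partners. Beside it stands a barrier of 8.5 kcal/mol at ωB97M-V/def2-TZVP//B3LYP-D3(BJ)/def2-SVP in the gas phase, in electronic energy, above the complex of the two partners.

Do C3-C8 and N5-C7 change together or one after the other? Along the path N5-C7 lags behind C3-C8. In numbers, C3-C8 has made half of its change by 32% of the stretch of the path in which the bonds change, and N5-C7 has made half of its change by 66% of that stretch. Along the path the bonds change in one stage.

The same pair, C3-C8 and N5-C7, comes next. 75% into the stretch of the path in which the bonds change, the electronic energy at B3LYP-D3(BJ)/def2-SVP in the gas phase stands at 24.5 kcal/mol below the complex of the two partners; C3-C8 is 1.53 Å long (bond order 0.96), N5-C7 is 2.04 Å long (0.56).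

At 75% of that stretch the path is not yet at its end: the energy there lies 29.0 kcal/mol above the minimum at the product end of the path. The step comes with a reaction energy of -53.5 kcal/mol at B3LYP-D3(BJ)/def2-SVP in the gas phase, in electronic energy, between the minima at the two ends of the path.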